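`CC(C)[N:6]=[N+:9]=[N-:4].C[C:7]#[CH:8]>>CC(C)[n:6]1[n:9][n:4][cH:8][c:7]1C`

`O=[N+]([O-])c1cccc([N:6]=[N+:9]=[N-:4])c1.C[C:7]#[CH:8]>>C[c:7]1[n:6](-c2cccc([N+](=O)[O-])c2)[n:9][n:4][cH:8]1`

Read from left to right, both reactions drawn here are of one class: each is a 1,3-dipolar cycloaddition of an azide to an alkyne.

The single change between the two structures is the group on N6: the isopropyl member has an isopropyl group there, and the 3-nitrophenyl member has a benzene ring that carries a nitro group. In the isopropyl member, N6 is bonded to a carbon bearing two methyl groups and one hydrogen. In the 3-nitrophenyl member, N6 is bonded to a ring carbon, and the nitro group stands on the ring carbon two ring bonds away from it, the meta position. The changed group is attached directly to N6, an atom that gains a bond. The rest of each azide is the same chain of three nitrogens, N6, N9 and N4, drawn with a formal positive charge on the central N9 and a formal negative charge on the terminal N4. The partner in both members is propyne: C7 bears the methyl group, C8 bears the hydrogen, and C7-C8 is the triple bond. In both members two bonds form, N6-C7 and N4-C8, and no bond is drawn as breaking. Each product is a triazole, a ring of five atoms in the sequence N6, N9, N4, C8, C7. C7 keeps its methyl group and stands next to N6, and C8 keeps its hydrogen. The product of the isopropyl member has the isopropyl group on N6; that of the 3-nitrophenyl member has the nitrophenyl ring there.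

A barrier means, for both members, the height above the separated molecules; the kind of energy and the medium stay the same throughout: electronic energy, in the gas phase; one set of geometries, from B3LYP-D3(BJ)/def2-SVP, serves both levels; which barrier is the lower is said only for gaps over 1.0 kcal/mol.

At B3LYP-D3(BJ)/def2-SVP one finds a barrier of 14.8 kcal/mol for the isopropyl member and of 13.2 kcal/mol for the 3-nitrophenyl member: the two lie 1.6 kcal/mol apart, and the 3-nitrophenyl member has the lower barrier.

At B3LYP-D3(BJ)/def2-TZVP the calculation gives 18.7 kcal/mol for the isopropyl member and 16.6 kcal/mol for the 3-nitrophenyl member; the 3-nitrophenyl member's is the lower by 2.1 kcal/mol.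

From B3LYP-D3(BJ)/def2-SVP to B3LYP-D3(BJ)/def2-TZVP the isopropyl member's barrier moves by +3.9 kcal/mol and the 3-nitrophenyl member's by +3.4 kcal/mol; with its sign, as the 3-nitrophenyl member's barrier less the isopropyl member's, the gap reads -1.6 kcal/mol and then -2.1 kcal/mol: a move of 0.5 kcal/mol.

Across 420 counted pairs of 327 reactions in this class, barriers move by 3.9 kcal/mol in the median, gaps by 0.3 kcal/mol, each taken without its sign; in eight of ten pairs the gap moves by 0.7 kcal/mol at most; the order that is called at B3LYP-D3(BJ)/def2-SVP, in 226 pairs, stands at B3LYP-D3(BJ)/def2-TZVP in 183, is turned round in 1 and is too close to call in 42; this pair is one of those counted.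

If a further pair of this class is in question, the gap at B3LYP-D3(BJ)/def2-TZVP is estimated as the gap at B3LYP-D3(BJ)/def2-SVP, plus or minus 0.7 kcal/mol in eight cases of ten; a single barrier is another matter: its median move, 3.9 kcal/mol, is at least twice the gap's, 0.3 kcal/mol; how true either level is lies outside these numbers.

This pair's own move of the gap, 0.5 kcal/mol, lies within the 0.7 kcal/mol of eight in ten; and the order stands: the lower barrier is the 3-nitrophenyl member's at B3LYP-D3(BJ)/def2-SVP and at B3LYP-D3(BJ)/def2-TZVP.

How often such an estimate holds was counted on some computed cases of the class; for further cases it may hold less often.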